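`O=c1cc(C)oc(C(Nc2ccc3c(oc(cc3C)=O)c2)=O)[c:3]1[O-:9].C[CH2:7][Br:2]`

We have two bonds to deal with on this board, O9-C7 and C7-Br2, and here they are in the drawing: `O=c1cc(C)oc(C(Nc2ccc3c(oc(cc3C)=O)c2)=O)[c:3]1[O-:9].C[CH2:7][Br:2]>>O=C(Nc1ccc2c(C)cc(=O)oc2c1)c1[c:3]([O:9][CH2:7]C)c(cc(o1)C)=O.[Br-:2]`. In the reactants O9 sits on the ring carbon C3 and carries the negative charge, while C7 is the methylene carbon of the bromoethane, bonded to Br2. O9-C7 forms, C7-Br2 breaks, and in the products O9 carries the ethyl group and bromide stands alone as an anion.

The drawing shows a halide displacement at carbon by an aryloxide.

Let us put our questions on the board. How high is the saddle point between these two sides? In which kind of energy do we quote it? And from which zero do we count it?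

We fix our convention now: gas-phase electronic energy is meant, counted from the separated molecules, save where noted. Both energies and geometries stem from OrbMol v2, a neural network potential. For the bare electronic energy, the calculation gives the step a 12.2 kcal/mol barrier above the separate molecules, in electronic energy. One initial conformer stands behind the barrier.

Now we turn from that kind of energy to free energy, which here carries a special treatment of the soft vibrations. In the treatment after Grimme, the entropy of each vibration lies between that of a harmonic oscillator and that of a free rotor, the softer the vibration the closer to the rotor, while zero-point energy and enthalpy stay harmonic. The barrier from the isolated molecules climbs by 13.1 kcal/mol as free energy (1 atm, 298 K, Grimme's treatment of low modes) replaces electronic energy. The step then stands at a 25.3 kcal/mol barrier above the separated molecules, in free energy.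

Now the other question on the board: where do we put the zero? With two partners we have two candidates, the molecules apart from each other or the two held in contact as a pair. Counting from the complex of the two partners instead of the separated molecules adds 10.5 kcal/mol to the electronic barrier. That second zero gives the step a 22.7 kcal/mol barrier above the partners' complex, in electronic energy. Its free-energy counterpart comes out as a 24.0 kcal/mol barrier above the two partners' complex, in free energy. The potential stands in for ωB97M-V with def2-TZVPD.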